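What happens to the atoms of this triene in this step, and what barrier does the step have?

Let us begin with the groups on and next to the reacting atoms in the step as drawn, `C=[C:7]=[CH:3][CH2:6][CH2:1][CH:8]=[CH2:9]>>C=[C:7]([CH:3]=[CH2:6])[CH2:9][CH:8]=[CH2:1]`. As drawn, from left to right, this step is a Cope rearrangement.

Take the reactant from one end. It is an open chain of seven carbons, with an allene unit at one end, a vinyl group at the other, and two methylene carbons between them. C7 is the central carbon of the allene: it carries no hydrogen, and it is double-bonded to an unlabelled methylene end on one side and to C3 on the other. C3 carries one hydrogen and is joined to C6. C6 and C1 are the two methylene carbons, bonded to each other, and each bears two hydrogens. C1 is joined to C8, which carries one hydrogen and is double-bonded to C9, a methylene end. Every reacting atom bears only hydrogen beyond the chain itself, and neither molecule has a ring as drawn.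

Six atoms react: C7, C3, C6, C1, C8 and C9. At the saddle point they form a ring of six atoms, a boat. The C6-C1 bond breaks and the new bond C7-C9 forms. C7-C3 drops to a single bond, C3-C6 rises to a double bond, C1-C8 rises to a double bond, and C8-C9 drops to a single bond. In the product, C7 bears three carbons: its unlabelled methylene, a new vinyl group, and a new allyl group attached through C9.

Gas phase, electronic energies, barriers from the reactant at its lowest located minimum; the geometries come from B3LYP-D3(BJ)/def2-SVP. At B3LYP/def2-SVP this step's barrier is 43.0 kcal/mol, at B3LYP-D3(BJ)/def2-SVP 39.8 kcal/mol: a move by -3.2 kcal/mol. The class's own record, 506 steps computed alike: a median move of -2.6 kcal/mol, eight of ten from -5.0 kcal/mol to -1.6 kcal/mol: this step lies inside that span. A next step of this class computed alike: its barrier at B3LYP/def2-SVP plus the class's median, give or take 2.4 kcal/mol, is what to expect at B3LYP-D3(BJ)/def2-SVP: it held in eight of ten or more of these steps. Held against this step: the sum, 40.4 kcal/mol, lies 0.6 kcal/mol from the barrier at B3LYP-D3(BJ)/def2-SVP, 39.8 kcal/mol: inside the allowance.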